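Here is the step as drawn: `CCC[C@@H:2]([SiH3:6])[C:8](C)=[O:4]>>CCC/[CH:2]=[C:8](/C)[O:4][SiH3:6]`.

The forecaster thought of one move on seeing this: O4 would attack Si6 while Si6-C2 lengthened. As drawn, from left to right, this step is a 1,3-shift of a silyl group from carbon to oxygen.

I read the drawing for myself before going on. On the left, Si6 is bonded to C2, and C2 carries the propyl chain. C2 is joined to the carbonyl carbon C8, which carries a methyl group. On the right, Si6 is bonded to O4, and C2 and C8 share a double bond. So two things happen at silicon: Si6-O4 forms and Si6-C2 breaks. In the same step C2-C8 rises to a double bond and C8-O4 drops to a single bond. That is my bookkeeping, and I commit to it.

Now the forecaster's picture, one step at a time. The forecaster reasoned that the electrons of Si6-C2 would flow toward C8. The forecaster pictured Si6, C2, C8 and O4 closing into a ring at the transition state. Silicon was thought to keep both partners at once in a pentacoordinate-like arrangement. The forecaster expected silicon to tolerate that arrangement well. Even so, the ring and the disrupted carbonyl pi bond should cost energy. The forecaster judged that those two costs would fix the height of the barrier.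

Then the overall energy of the step. The forecaster reasoned that the step would run downhill because the silicon-oxygen bond would be much stronger than the silicon-carbon bond. The forecaster assumed that the new carbon-carbon double bond would roughly offset the lost carbonyl. A step of that sort should have a transition state that was not late. The forecaster argued that oxygen would have to come close to silicon before the silicon-carbon bond could let go. That need should push the saddle point to a central, balanced geometry. The forecaster pictured Si6-C2 clearly stretched and Si6-O4 shortened to a little beyond its final value.

Now I open the calculation. I take the bond that breaks and stay with it. Reading from the reactant end of the path, I have an Si6-C2 distance of 1.91 Å at the reactant end of the path. The optimised transition state has an Si6-C2 distance of 2.24 Å at the transition state. The forecast of 2.30 Å for Si6-C2 was 0.06 Å too long, which counts as a hit.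

I turn to oxygen. The same structure holds an Si6-O4 distance of 1.93 Å. The forecast of 2.00 Å for Si6-O4 was 0.07 Å too long, which counts as a hit. For the finished bond I note an Si6-O4 distance of 1.68 Å at the product end of the path.

The distances are settled for me, so I turn to the bonding. By bond order is meant the Wiberg bond order in the IAO basis, by charge the IAO charge, at B3LYP-D3(BJ)/def2-SVP. The transition state carries a bond order of 0.44 for Si6-O4 at the transition state and a bond order of 0.41 for Si6-C2. Inside the old carbonyl unit I find a bond order of 1.32 for C2-C8 and a bond order of 1.37 for C8-O4.

How far has each bond come at that point? Si6-O4 stands at 53% of its change in bond order, and Si6-C2 stands at 54% of its change in bond order. The two forming and breaking bonds have made 53% of their change in bond order on average. On the look of the saddle point: the blind forecast that the transition state would be central holds: the saddle point is central. Along the path the bonds change in one stage, with a synchronicity of 1.00 at the transition state.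

I also follow the charges, atom by atom. Silicon shows a charge of 0.63 e on Si6 at the reactant end of the path and then a charge of 0.76 e on Si6 at the transition state. Oxygen shows a charge of -0.42 e on O4 at the reactant end of the path and then a charge of -0.50 e on O4 at the transition state. For C2 I note a charge of -0.40 e on C2 at the reactant end of the path and then a charge of -0.37 e on C2 at the transition state.

The energy remains, and I leave it for the end. Energies are given in electronic energy at ωB97M-V/def2-TZVP//B3LYP-D3(BJ)/def2-SVP in the gas phase, unless something else is named, and a barrier is counted from the reactant at its lowest located minimum. For the whole step I write down a reaction energy of -7.9 kcal/mol in electronic energy between the separate, relaxed molecules of the two sides at ωB97M-V/def2-TZVP//B3LYP-D3(BJ)/def2-SVP in the gas phase. The climb to the saddle point comes out as a barrier of 30.2 kcal/mol in electronic energy above the reactant at its lowest located minimum at ωB97M-V/def2-TZVP//B3LYP-D3(BJ)/def2-SVP in the gas phase. The blind forecast of 28.0 kcal/mol for the barrier in electronic energy above the reactant at its lowest located minimum at ωB97M-V/def2-TZVP//B3LYP-D3(BJ)/def2-SVP in the gas phase was 2.2 kcal/mol too low.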